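Student: How do I walk through this reaction from the two starting molecules to the ring, and what do I look at on the way?

Tutor: Begin at the reactant end, where every bond still stands as drawn: `CC(=O)[N-:1]/[N+:8](C)=[N:9]/C.Cl[C:6]#[CH:5]>>CC(=O)[N:1]1[N:8](C)[N:9](C)[CH:5]=[C:6]1Cl`. Take the left-hand molecule. It holds a chain of three nitrogens. N1 carries the acetyl group and a formal negative charge, N8 sits in the middle with a methyl group and a formal positive charge, and N9 carries a methyl group and is double-bonded to N8. The right-hand molecule is the alkyne: C5 carries the hydrogen, C6 carries the chlorine, and a triple bond joins them.

As drawn, from left to right, this step is a 1,3-dipolar cycloaddition of an azimine to an alkyne.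

Read the two sides against each other and the changes come out. Two bonds form, N9-C5 and N1-C6, so a ring of five atoms closes through N1, N8, N9, C5 and C6. N9-N8 drops to a single bond, and C5-C6 is drawn double in the ring, with the chlorine still on C6 and the methyl groups still on N8 and N9. The acetyl group stays on N1.

Two matters are open: the height of the climb and its place on the path. A word on the numbers: barriers are counted from the complex of the two partners; unless something else is named they are given in electronic energy, in the gas phase, at B3LYP-D3(BJ)/def2-SVP. Likewise, bond orders are Wiberg bond orders in the IAO basis and charges are IAO charges.

Now look at the atom pairs N9 with C5 and N1 with C6: at 4% of the stretch of the path in which the bonds change the electronic energy at B3LYP-D3(BJ)/def2-SVP in the gas phase is 11.1 kcal/mol above the complex of the two partners, with N9-C5 at 2.49 Å (bond order 0.07), N1-C6 at 2.69 Å (0.05).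

Where on the path does the transition state lie? The transition state comes at 38% of the stretch of the path in which the bonds change. How far have the bond changes come there? Judged by how far the bond changes have come at the transition state, 27% on average (under 40% early, over 60% late), the transition state is early; the per cent of the stretch says where it lies on the way, which is another measure. The path has a single stage.

How high is the transition state above the complex? The climb is a barrier in electronic energy above the complex of the two partners at B3LYP-D3(BJ)/def2-SVP in the gas phase that comes to 17.4 kcal/mol. Beside it stands a barrier in electronic energy above the complex of the two partners at ωB97M-V/def2-TZVP//B3LYP-D3(BJ)/def2-SVP in the gas phase that comes to 19.9 kcal/mol.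

Return now to N9 with C5 and N1 with C6, the atoms of the two new bonds: at 50% of the stretch of the path in which the bonds change the electronic energy at B3LYP-D3(BJ)/def2-SVP in the gas phase is 15.5 kcal/mol above the complex of the two partners, with N9-C5 at 1.98 Å (bond order 0.51), N1-C6 at 2.17 Å (0.37).

At 50% of that stretch the path is not yet at its end: the energy there lies 70.9 kcal/mol above the minimum at the product end of the path. The step as a whole has a reaction energy in electronic energy between the minima at the two ends of the path at B3LYP-D3(BJ)/def2-SVP in the gas phase that comes to -55.4 kcal/mol.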